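Of the two ring bonds that have to break here, which one goes first?

The step as drawn: `C[N:9]1[C:1](=O)[CH2:4][C@@:6]1(C)c1ccncc1>>C[N:9]=[C:1]=O.C[C:6](c1ccncc1)=[CH2:4]`.

The step drawn here, read from left to right, is a [2+2] cycloreversion of a beta-lactam to an alkene and an isocyanate.

Start with the drawing. The starting molecule has a four-membered ring. Going round it: N9 carries a methyl group, C1 is the carbonyl carbon, C4 is a plain methylene, and C6 is a quaternary carbon bearing a methyl group and a pyridine ring, bonded through the carbon opposite the ring nitrogen. Two bonds break: C4-C1 and C6-N9. N9 and C1 end up in the isocyanate, C4 and C6 in the alkene. N9-C1 rises to a double bond, and C4-C6 rises to a double bond.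

So the open questions, for later me: do the two breaking bonds go in step, or does one run ahead? Does the path pass through one stage or more? Where between reactant and product does the transition state lie? And what does it cost?

A note on terms before going on: by bond order is meant the Wiberg bond order in the IAO basis, by charge the IAO charge, at B3LYP-D3(BJ)/def2-SVP.

Lengths come next. The starting ring has C4-C1 measuring 1.54 Å at the reactant end of the path and C6-N9 measuring 1.48 Å. Now the top of the path, where the optimised structure has 1.67 Å for C4-C1 and 2.54 Å for C6-N9 at the transition state. In bond order, the bond order of C6-N9 at the transition state, 0.16, is smaller than that of C4-C1, 0.70. C6-N9 stands at 84% of its change in bond order at the transition state, and C4-C1 stands at 25% of its change in bond order. That settles the opening question: along the path C6-N9 changes before C4-C1. On the shape of the path, along the path the bonds change in one stage. Averaging the two, the two breaking bonds have made 54% of their change in bond order on average at the transition state, with a synchronicity of 0.46 at the transition state. As for its place between the ends, this is a central transition state.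

And the two bonds that end up double? The same structure has C4-C6 with a bond order of 1.20 at the transition state and N9-C1 with a bond order of 1.47.

Which atom of the C6-N9 bond takes up charge as it opens? Begin with the two atoms in the ring: the calculation has N9 with a charge of -0.20 e at the reactant end of the path and C6 with a charge of 0.14 e. At the top of the path the same pair shows N9 with a charge of -0.41 e at the transition state and C6 with a charge of 0.19 e.

Now the cost. What follows is free energy (harmonic, 1 atm) at M06-2X/def2-TZVP on geometries from B3LYP-D3(BJ)/def2-SVP in the gas phase, with each barrier counted from the minimum at the reactant end of the path, wherever nothing else is named. The climb comes out as a 50.1 kcal/mol barrier in free energy (harmonic, 1 atm) above the minimum at the reactant end of the path at M06-2X/def2-TZVP//B3LYP-D3(BJ)/def2-SVP in the gas phase.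

Where does the step end? It closes with a 3.7 kcal/mol reaction energy in free energy (harmonic, 1 atm) between the minima at the two ends of the path at M06-2X/def2-TZVP//B3LYP-D3(BJ)/def2-SVP in the gas phase.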